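I start with the drawing and fix the labels. One molecule is `CC[N+:7](=[CH2:9])[O-:4]`. C9 is a methylene end, double-bonded to N7. N7 also carries an ethyl group and O4, and O4 bears the negative formal charge. The other molecule is `C[C:2]#[C:6]CC#N`. Its triple bond runs C2-C6. C2 carries a methyl group. C6 carries a methylene that bears the cyano group, and neither carbon of the triple bond has a hydrogen.

I see two reacting ends on one side, C9 and O4, and two carbons on the other. That is the fork. Two bonds form on each path. On path 1, C9-C2 forms and O4-C6 forms, and the product is `CC[N:7]1[CH2:9][C:2](C)=[C:6](CC#N)[O:4]1`. On path 2, C9-C6 forms and O4-C2 forms, and the product is `CC[N:7]1[CH2:9][C:6](CC#N)=[C:2](C)[O:4]1`. Each product holds a five-membered ring of N7, C9, O4 and the two carbons of the old triple bond. On either path C9-N7 drops to a single bond, and C2-C6 ends as a double bond. In the path 1 ring the methyl group sits on C2 next to C9, and the cyanomethyl group sits on C6 next to O4. In the path 2 ring the cyanomethyl group sits on C6 next to C9, and the methyl group sits on C2 next to O4.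

Which ends should pair up? The forecaster reasoned that O4 would act as the nucleophilic end and C9 as the electrophilic end. It reasoned that the cyanomethyl group would draw density from C6 and that the methyl group would release density toward C2. The forecaster thought that the triple bond would then have a richer C2 and a poorer C6, a premise that is probably mistaken, since both groups tend to shift the π density toward C6. On that premise, it expected O4 to go to C6 and C9 to go to C2. The forecaster judged that the cyanomethyl group would also be the larger group, and it thought that O4 would sit more easily beside it. The forecaster expected that path 1 would have the lower barrier.

The level is ωB97M-V/def2-TZVP//B3LYP-D3(BJ)/def2-SVP in the gas phase, the energies are given in electronic energy and a barrier is counted from the separated molecules, unless something else is named. The blind forecast that path 1 would have the lower barrier does not hold: the barrier in electronic energy above the separated molecules at ωB97M-V/def2-TZVP//B3LYP-D3(BJ)/def2-SVP in the gas phase on path 1, 12.7 kcal/mol, and that on path 2, 11.7 kcal/mol, are about the same.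

I turn to the saddle points. On both paths the reacting atoms form a ring of five atoms at the transition state. By bond order is meant the Wiberg bond order in the IAO basis, by charge the IAO charge, at B3LYP-D3(BJ)/def2-SVP. I take path 1 now. C9-C2 has covered 35% of the way to its product bond order at the transition state of path 1, and O4-C6 has covered 30% of the way to its product bond order. I repeat that for path 2. C9-C6 has covered 36% of the way to its product bond order at the transition state of path 2, and O4-C2 has covered 29% of the way to its product bond order. The transition state is early in both paths.

Now I set the two barriers side by side. The barrier in electronic energy above the separated molecules at ωB97M-V/def2-TZVP//B3LYP-D3(BJ)/def2-SVP in the gas phase of path 2 and that of path 1 lie 1.0 kcal/mol apart, which counts as about the same. Path 2 and path 1 lie too close to name a winner.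

I look at the charges next. On the side of C9 and O4, the two paths are about the same in the charge on C9 and the charge on O4, all at the transition state. I move to the carbons of the triple bond. Path 1 has C2 with a charge of -0.08 e at the transition state of path 1 and C6 with a charge of 0.00 e. Path 2 has C6 with a charge of -0.13 e at the transition state of path 2 and C2 with a charge of 0.04 e.

Then the two rings. The reaction energy in electronic energy between the separate, relaxed molecules of the two sides at ωB97M-V/def2-TZVP//B3LYP-D3(BJ)/def2-SVP in the gas phase on path 1, -51.4 kcal/mol, is higher than that on path 2, -53.3 kcal/mol. One more pair of barriers remains. The barrier in electronic energy above the separated molecules at B3LYP-D3(BJ)/def2-SVP in the gas phase on path 1, 7.5 kcal/mol, and that on path 2, 6.6 kcal/mol, are about the same.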